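The reactant `[H]/[N:1]=[C:3](/N)[CH:5]=[O:4]` is a chain of four reacting atoms: the imine nitrogen N1, its carbon C3, the aldehyde carbon C5 and the carbonyl oxygen O4. N1 carries one hydrogen. C3 bears an amino group beside its links to N1 and C5. C5 carries a hydrogen and is doubly bonded to O4.

What has to happen to reach the product `N[C:3]12[O:4][CH:5]1[NH:1]2`? Each end of the chain bonds to the carbon it is not yet attached to. C5-N1 forms and C3-O4 forms, while C3-N1 drops to a single bond and C5-O4 drops to a single bond. Nothing breaks. The product holds two rings of three atoms each, one with nitrogen and one with oxygen, and they share the link between the two carbons.

What would one expect from the drawings alone? The forecaster reasoned that the closure gives up both double bonds and the conjugation of the chain and buys two small rings at once. It reasoned that the product should therefore lie high above the reactant, so that the transition state would be late. The forecaster pictured the lone pair on N1 as the nucleophile and C5 as the most electrophilic site, so that C5-N1 should change before C3-O4. The forecaster thought that the amino group would make C3 a poorer target for O4. It expected a single passage without an intermediate or a second phase. The forecaster argued that nothing in the product pays back what is given up, so the barrier should be very large.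

Two conventions are needed from here on: by bond order is meant the Wiberg bond order in the IAO basis, and what follows is electronic energy at B3LYP-D3(BJ)/def2-SVP in the gas phase wherever nothing else is named, with each barrier counted from the minimum at the reactant end of the path.

Where do the two pairs of atoms stand at the start of the bond changes? In the calculation, 1% into the stretch of the path in which the bonds change, the electronic energy at B3LYP-D3(BJ)/def2-SVP in the gas phase stands at 21.0 kcal/mol above the minimum at the reactant end of the path; C5-N1 is 2.17 Å long (bond order 0.14), C3-O4 is 2.27 Å long (0.07).

The next place to look is the top of the profile, again at both contacts. There, 86% into that stretch the energy stands at 87.5 kcal/mol; C5-N1 is 1.57 Å long (bond order 0.85), C3-O4 is 1.70 Å long (0.62).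

Where on the path does this top lie? The blind forecast that the transition state would be late holds: judged by how far the bond changes have come, the transition state is late.

Do the two new bonds change one after the other? As to the sequence, the forecast that C5-N1 would change before C3-O4 along the path holds: along the path C3-O4 lags behind C5-N1.

Does the path show more than one phase? On the shape of the path, the forecast that the path would run in one stage holds: the path has a single stage.

How high is the climb? The path's own top corresponds to a barrier of 87.5 kcal/mol in electronic energy above the minimum at the reactant end of the path at B3LYP-D3(BJ)/def2-SVP in the gas phase. A single-point energy on the same geometries yields a barrier of 83.0 kcal/mol in electronic energy above the minimum at the reactant end of the path at ωB97M-V/def2-TZVP//B3LYP-D3(BJ)/def2-SVP in the gas phase. For the height, the blind forecast of 75.0 kcal/mol for the barrier in electronic energy above the minimum at the reactant end of the path at B3LYP-D3(BJ)/def2-SVP in the gas phase lies 12.5 kcal/mol under the calculated value.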